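`[CH:6]#[N+:2][NH-:3].C/[CH:4]=[CH:5]/C#N`

The question: how are C6-C4 and N3-C5 made in `[CH:6]#[N+:2][NH-:3].C/[CH:4]=[CH:5]/C#N>>C[C@@H:4]1[CH:6]=[N:2][NH:3][C@H:5]1C#N`, which other bonds change, and what barrier does the step have? As drawn, from left to right, this step is a 1,3-dipolar cycloaddition of a nitrile imine to an alkene. Two bonds form, C6-C4 and N3-C5, and none breaks. The nitrile imine `[CH:6]#[N+:2][NH-:3]` is a chain of three atoms, C6, N2 and N3, with a triple bond between C6 and N2, the formal positive charge on N2 and the formal negative charge on N3. The alkene `C/[CH:4]=[CH:5]/C#N` has its double bond between C4 and C5, with a methyl group on C4 and a cyano group on C5, drawn trans. The product `C[C@@H:4]1[CH:6]=[N:2][NH:3][C@H:5]1C#N` is a five-membered ring of C4, C6, N2, N3 and C5, in which C6-N2 is drawn double, C4-C5 drops to a single bond, and C4 and C5 are stereocentres. It carries neither formal charge. Every barrier here is an electronic energy at B3LYP-D3(BJ)/def2-SVP; the structures are the gas-phase ones throughout, and a solvent model is laid on them in single-point calculations; each barrier stands above the separated molecules. The barrier of this step is 2.4 kcal/mol in the gas phase, 4.2 kcal/mol in a conductor-like polarizable continuum model of acetonitrile: a change of +1.8 kcal/mol. With 217 steps of this class counted, the median of the shifts is +2.2 kcal/mol, and +1.4 kcal/mol to +3.0 kcal/mol is the span of eight in ten; this step belongs to those counted and lies within that span. As for a further step of this class, the estimate of the barrier in the conductor-like model of acetonitrile is the value in the gas phase plus 2.2 kcal/mol; that estimate has a margin of 0.8 kcal/mol, the farthest that the span runs from its median; such a margin leaves the continuum model's own error aside. With this step's own numbers the rule reads 2.4 kcal/mol plus 2.2 kcal/mol, or 4.6 kcal/mol, while the conductor-like model of acetonitrile gives 4.2 kcal/mol; the gap, 0.4 kcal/mol, lies inside the margin; without the 2.2 kcal/mol of the rule the gap is 1.8 kcal/mol.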